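`CC(C)[C:8]#[N+:6][O-:7].c1csc([C:4]#[CH:5])c1>>CC(C)[c:8]1[n:6][o:7][c:4](-c2cccs2)[cH:5]1`

`CC(C)[C:8]#[N+:6][O-:7].CO[C:4]#[CH:5]>>CO[c:4]1[o:7][n:6][c:8](C(C)C)[cH:5]1`

As drawn, from left to right, either reaction is a 1,3-dipolar cycloaddition of a nitrile oxide to an alkyne.

Both reactions start from the same nitrile oxide, in which an isopropyl group stands on C8, C8 is triply bonded to N6, and N6, formally positive, carries O7, formally negative. Its partner in each case is a terminal alkyne, with C4 triply bonded to C5 and a hydrogen on C5. The bonds that form are the same in both: C8-C5 joins the carbon end of the nitrile oxide to the alkyne carbon that bears hydrogen, and O7-C4 joins its oxygen to the substituted alkyne carbon. As drawn, no bond breaks. The one group that is changed stands on C4, an atom that gains a bond: in the 2-thienyl member it is a thiophene ring attached through the ring carbon next to sulfur, and in the methoxy member it is a methoxy group attached through its oxygen. The products are isoxazoles, five-membered rings running C8, N6, O7, C4, C5. Each keeps the isopropyl group on C8 and the hydrogen on C5, and each carries on C4 the group of its member.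

For either member a barrier is the height above the separated molecules; no lower barrier is named where the two lie within 1.0 kcal/mol; no structure is optimised anew for the other kind of energy: geometries and harmonic frequencies are those of B3LYP-D3(BJ)/def2-SVP; the numbers compared are barriers at B3LYP-D3(BJ)/def2-SVP in the gas phase; for the free energies every molecule counts as an ideal gas at 1 atm and 298.15 K; two freely moving molecules have become one body at the saddle point, which trades translation and rotation for vibration, and the free energy counts this trade where the electronic energy does not. The 2-thienyl member comes to a barrier of 9.6 kcal/mol in electronic energy, the methoxy member to one of 7.8 kcal/mol; the gap is 1.8 kcal/mol, and the lower barrier is the methoxy member's. The barriers in free energy are 21.8 kcal/mol for the 2-thienyl member and 20.1 kcal/mol for the methoxy member, a gap of 1.7 kcal/mol with the methoxy member as the lower. Between electronic energy and free energy the two barriers move by +12.2 kcal/mol (the 2-thienyl member) and +12.3 kcal/mol (the methoxy member); the gap, the methoxy member's barrier less the 2-thienyl member's, goes from -1.8 kcal/mol to -1.7 kcal/mol: a move of 0.1 kcal/mol. Among 244 counted pairs that 171 reactions of the class form, a gap moves by 0.6 kcal/mol in the median where a barrier moves by 12.2 kcal/mol (sizes alone), and by 1.3 kcal/mol or less in eight pairs of ten; of the 130 pairs whose gap is called in electronic energy, the order in free energy is the same in 106, the reverse in 1 and too close to call in 23; this pair is among those counted. As for a further pair of this class, the estimate of the gap in free energy is the gap in electronic energy, to within 1.3 kcal/mol in eight cases of ten; against a gap's 0.6 kcal/mol, a barrier's own median move is 12.2 kcal/mol: twice as much or more; none of these numbers says how accurate the harmonic treatment is. The gap of this pair moves by 0.1 kcal/mol, which lies within the 1.3 kcal/mol that covers eight cases of ten; the order of the two holds, with the methoxy member the lower in electronic energy as in free energy.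

How often such an estimate holds was counted on some computed cases of the class; for further cases it may hold less often.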